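`[Au+:1]<-1(<-[P:3](C(C)C)(C(C)C)C(C)C)<-[C:4](c2c([NH2:5])cc(C(=O)/C=C3\c4c(cccc4)NC3=O)cc2)#[C:2]1C`

A: Our organic partner is an aryl alkyne, held side-on by gold through C4 and C2. `[Au+:1]<-1(<-[P:3](C(C)C)(C(C)C)C(C)C)<-[C:4](c2c([NH2:5])cc(C(=O)/C=C3\c4c(cccc4)NC3=O)cc2)#[C:2]1C>>[Au:1]([C:4]1c2c(cc(C(=O)/C=C3\c4ccccc4NC3=O)cc2)[NH2+:5][C:2]=1C)<-[P:3](C(C)C)(C(C)C)C(C)C`

B: Behind the energies and geometries stands OrbMol v2, which is a neural network potential. In the starting complex Au1 carries triisopropylphosphine. C4 carries the aryl ring and C2 carries a methyl group. On that ring, the carbon next to the one bearing C4 holds the amino nitrogen N5. Across the ring from C4 sits a ketone, and its carbonyl carbon leads through a vinyl carbon to an oxindole.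

A: The ketone, the vinyl carbon and the oxindole look the same on both sides of the drawing, and the action sits at the other end of the ring. What happens here is the attack of an ortho heteroatom on an aryl alkyne bound to gold.

B: As the drawing has it, C2-N5 forms, and Au1-C2 breaks. In the end form N5 holds C2 and keeps its hydrogens, gold sits on C4, and a new ring holds N5, C2, C4 and the aryl carbons between them. C4 and C2 remain bonded to each other, and P3 remains on Au1.

A: What charge does the system carry?

B: The whole is a singly charged cation, taken without a counterion.

A: How far apart are C2 and N5 when the step crests?

B: At the saddle point C2-N5 is 2.32 Å, after the step 1.52 Å.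

A: Does gold let go of C2 early, and how does it hold C4 meanwhile?

B: Before the step Au1-C2 is 2.31 Å, at the saddle point 2.73 Å, after the step 3.07 Å. Au1-C4 goes from 2.30 Å before the step to 2.12 Å in the transition state and to 2.07 Å after the step.

A: What happens to the alkyne carbons as N5 comes in?

B: At the saddle point C4-C2 reads 1.26 Å; it is 1.22 Å before the step and 1.33 Å after the step. Before the step the angle Au1-C4-C2 is 75°, at the saddle point 105°, after the step 127°.

A: And does the phosphine on gold feel any of this?

B: Au1-P3 comes to 2.31 Å at the saddle point, against 2.30 Å before the step and 2.32 Å after the step. The angle P3-Au1-C4 is 175° in the transition state and 179° after the step.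

A: Then give me the energies, and tell me how they were set up.

B: OrbMol v2 was fitted to ωB97M-V/def2-TZVPD; a small network taught at this level on like steps corrected the electronic energies. The electronic energies hold no zero-point energy. Energies are gas-phase electronic energy, counted from the starting form, unless noted. The step takes a climb of 16.3 kcal/mol in electronic energy to the saddle point and carries a barrier of 16.1 kcal/mol in free energy (298 K, one atmosphere, low modes after Grimme). The barrier is that of a single initial conformer.

A: Where does the step finish?

B: The step ends 4.8 kcal/mol below its start in electronic energy. The profile also holds a barrier of 21.1 kcal/mol in electronic energy for the way back. The thermal terms stem from the potential without the correction. The free energy of the step at 298 K comes to -1.0 kcal/mol.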